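`O=[C:8]=[CH:3]F.Fc1cc(F)cc([CH:1]=[O:7])c1>>O=[C:8]1[C@@H:3](F)[C@H:1](c2cc(F)cc(F)c2)[O:7]1`

`O=[C:8]=[CH:3]Br.Fc1cc(F)cc([CH:1]=[O:7])c1>>O=[C:8]1[C@@H:3](Br)[C@H:1](c2cc(F)cc(F)c2)[O:7]1`

The two reactions shown share their class: either one, taken from left to right as drawn, is a [2+2] cycloaddition of a ketene with a carbonyl compound to a beta-lactone.

One group separates the two structures: the fluoro member carries a fluoro group on C3 where the bromo member carries a bromo group. On the left-hand side of each reaction stand two molecules. One is the ketene, in which C3 is double-bonded to C8 and C8 is double-bonded to its oxygen; C3 also bears a hydrogen and the changed group. The other is the aldehyde, the same molecule in both members: a benzene ring with two fluoro substituents, bearing the aldehyde carbon C1, which is double-bonded to O7. On the right-hand side of each reaction stands one molecule, a beta-lactone, with a four-membered ring of three carbons and one oxygen. Both members make the same bond changes. The new bonds are C3-C1 and C8-O7, and neither exists on the left-hand side. C3-C8 drops to a single bond, and C1-O7 drops to a single bond. The changed group sits directly on an atom whose bonds change, on both sides: on the left, on C3 of the ketene; on the right, on C3 of the ring, now bonded to both C1 and C8.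

Which member has the lower, that is the more negative, reaction energy is said only for differences above 1.0 kcal/mol; gas phase and electronic energy are common to the four reaction energies; one definition serves both members: right-hand side less left-hand side, taken between the separate, relaxed molecules of the two sides; the four numbers rest on the structures optimised at B3LYP-D3(BJ)/def2-SVP.

The fluoro member's reaction energy at M06-2X/def2-TZVP amounts to -40.7 kcal/mol, the bromo member's to -32.0 kcal/mol: a difference of 8.7 kcal/mol, and the fluoro member lies lower.

For the reaction energy at ωB97M-V/def2-TZVP the calculation returns -42.1 kcal/mol for the fluoro member and -33.8 kcal/mol for the bromo member; the two differ by 8.3 kcal/mol, with the fluoro member the lower.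

The difference, the bromo member's reaction energy less the fluoro member's, is itself a reaction energy: that of a formal exchange, the bromo member's reaction run forwards and the fluoro member's run backwards.

Putting ωB97M-V/def2-TZVP in place of M06-2X/def2-TZVP shifts the fluoro member's reaction energy by -1.4 kcal/mol and the bromo member's by -1.8 kcal/mol; that takes the difference from +8.7 kcal/mol to +8.3 kcal/mol: a change of 0.4 kcal/mol.

From 357 reactions of this class 461 pairs were formed and counted: the median sizes are 1.6 kcal/mol for the shift of a reaction energy and 0.3 kcal/mol for the change of a difference; in eight pairs out of ten the change stays at 0.5 kcal/mol or less; for the 388 pairs that can be ranked at M06-2X/def2-TZVP, the ranking at ωB97M-V/def2-TZVP is the same in 384, reversed in none and too close to call in 4; this pair is one of the pairs counted for the class.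

Looking ahead to the next pair of this class, estimate the difference at ωB97M-V/def2-TZVP by the one at M06-2X/def2-TZVP; eight times out of ten the two lie within 0.5 kcal/mol; in 384 of the 388 ranked pairs the lower member stays the same; single reaction energies are shifted at least twice as much, 1.6 kcal/mol against 0.3 kcal/mol in the median; agreement between the two settings is counted; the accuracy of either level is a separate matter.

This pair: a change of 0.4 kcal/mol in the difference, within the 0.5 kcal/mol that covers eight pairs in ten; at M06-2X/def2-TZVP as at ωB97M-V/def2-TZVP, the lower reaction energy belongs to the fluoro member.

How often such an estimate holds was counted on some computed cases of the class; for further cases it may hold less often.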